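`CC(C)(C)[S@@:9](=[O:7])[S:2][CH2:3]C1OCCO1`

Start with what sits on the reacting atoms. S9 carries a tert-butyl group and the oxygen O7, and it is bonded to S2. S2 is bonded to C3. C3 carries H3 and stands next to a dioxolane ring, a five-membered ring with two oxygens. Here is the step as drawn: `CC(C)(C)[S@@:9](=[O:7])[S:2][CH2:3]C1OCCO1>>CC(C)(C)[S:9][OH:7].C1COC([CH:3]=[S:2])O1`.

The step drawn here, read from left to right, is a syn elimination of a thiosulfinate over five centres, giving a thiocarbonyl compound and a sulfenic acid.

What must change? The H3-O7 bond forms, while the H3-C3 bond and the S2-S9 bond break. C3-S2 rises to a double bond, and S9-O7 drops to a single bond. At the transition state the reacting atoms form a ring of five atoms.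

How high should you place the barrier from the structures alone? The forecaster reasoned that the S2-S9 bond would be weak and long. It reasoned that this weakness would make the transition state easier to reach. The forecaster thought that the hydrogen transfer would be the hardest part. The forecaster concluded that the barrier would come from the balance of these two. And the energy of the step? The forecaster reasoned that the new oxygen-hydrogen bond would be strong and that the thiocarbonyl pi bond would be poor. From this one would expect the step to be uphill in electronic energy.

Now for the numbers. For everything that comes, the level is ωB97M-V/def2-TZVP//B3LYP-D3(BJ)/def2-SVP in the gas phase, the energies are given in electronic energy and a barrier is counted from the reactant at its lowest located minimum, unless something else is named.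

So how high is it? The calculation arrives at a 28.4 kcal/mol barrier in electronic energy above the reactant at its lowest located minimum at ωB97M-V/def2-TZVP//B3LYP-D3(BJ)/def2-SVP in the gas phase. The blind forecast of 28.0 kcal/mol for the barrier in electronic energy above the reactant at its lowest located minimum at ωB97M-V/def2-TZVP//B3LYP-D3(BJ)/def2-SVP in the gas phase came out 0.4 kcal/mol too low, which counts as a hit.

You can quote this same saddle point in other kinds of energy. Zero-point energy comes first, with a 24.5 kcal/mol barrier in electronic energy with zero-point energy above the reactant at its lowest located minimum at ωB97M-V/def2-TZVP//B3LYP-D3(BJ)/def2-SVP in the gas phase. Enthalpy brings a 24.4 kcal/mol barrier in enthalpy above the reactant at its lowest located minimum at ωB97M-V/def2-TZVP//B3LYP-D3(BJ)/def2-SVP in the gas phase.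

What is the free energy of activation? It is the difference in free energy between the transition state and the reactant, the quantity that enters the rate constant in transition state theory.

The harmonic treatment yields a 23.7 kcal/mol barrier in free energy (harmonic, 1 atm) above the reactant at its lowest located minimum at ωB97M-V/def2-TZVP//B3LYP-D3(BJ)/def2-SVP in the gas phase. Changing the treatment of the low modes gives a 24.3 kcal/mol barrier in free energy (low modes after Grimme, 1 atm) above the reactant at its lowest located minimum at ωB97M-V/def2-TZVP//B3LYP-D3(BJ)/def2-SVP in the gas phase. Changing the standard state leaves you with a 23.7 kcal/mol barrier in free energy (harmonic, 1 M) above the reactant at its lowest located minimum at ωB97M-V/def2-TZVP//B3LYP-D3(BJ)/def2-SVP in the gas phase and a 24.3 kcal/mol barrier in free energy (low modes after Grimme, 1 M) above the reactant at its lowest located minimum at ωB97M-V/def2-TZVP//B3LYP-D3(BJ)/def2-SVP in the gas phase.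

From where is all this counted? So far every barrier has started from the reactant at its lowest located minimum. The reactant end of the path offers a starting point of its own, and there you find a 27.0 kcal/mol barrier in electronic energy above the minimum at the reactant end of the path at ωB97M-V/def2-TZVP//B3LYP-D3(BJ)/def2-SVP in the gas phase.

Where does the step lead?

The path shows a reaction energy of 18.2 kcal/mol in electronic energy between the minima at the two ends of the path at ωB97M-V/def2-TZVP//B3LYP-D3(BJ)/def2-SVP in the gas phase.

The calculation also has a reaction energy of 8.5 kcal/mol in electronic energy between the minima at the two ends of the path at B3LYP-D3(BJ)/def2-SVP in the gas phase.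

The products reach a reaction energy of 26.6 kcal/mol in electronic energy between the separate, relaxed molecules of the two sides at ωB97M-V/def2-TZVP//B3LYP-D3(BJ)/def2-SVP in the gas phase.

The blind forecast of 8.0 kcal/mol for the reaction energy in electronic energy between the separate, relaxed molecules of the two sides at ωB97M-V/def2-TZVP//B3LYP-D3(BJ)/def2-SVP in the gas phase came out 18.6 kcal/mol too low.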